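`CO[C+]([CH:4]=[CH2:8])/[CH:3]=[CH:1]/Cl`

Three bonds concern you here, C8-C1, C8-C4 and C3-C1, and you can find each of them in the reaction as drawn: `CO[C+]([CH:4]=[CH2:8])/[CH:3]=[CH:1]/Cl>>COC1=[CH:3][C@@H:1](Cl)[CH2:8][CH+:4]1`. The step drawn here, read from left to right, is a 4 pi electrocyclic ring closure of a pentadienyl cation.

What do you start from? A single open-chain cation, `[CH2:8]=[CH:4][C+](/[CH:3]=[CH:1]/Cl)OC`, with five carbons in a row: C8, C4, an unlabelled central carbon, C3 and C1. That central carbon carries the formal positive charge and a methoxy group. On one side of it stands a vinyl arm, with C4 double-bonded to the methylene end, C8. On the other side stands a second arm, with C3 double-bonded to C1, and C1 bears a chlorine and one hydrogen. As drawn, the chlorine lies trans to the central carbon across that double bond.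

Which atoms meet? The two ends of the chain, C8 and C1. So C8-C1 forms, C8-C4 drops to a single bond, and C3-C1 drops to a single bond. Does any atom leave? None does: the chlorine, the methoxy group and every hydrogen stay on the carbons that held them.

And what is new in the product, `COC1=[CH:3][C@@H:1](Cl)[CH2:8][CH+:4]1`? A five-membered carbon ring, closed by C8-C1. Its one double bond now joins the methoxy-bearing carbon to C3. C1 is a stereocentre, drawn as a single configuration, C8 is a ring methylene, and the formal positive charge stands on C4.

The geometries come from B3LYP-D3(BJ)/def2-SVP; the barriers, electronic energies in the gas phase, count from the reactant at its lowest located minimum. Between B3LYP-D3(BJ)/def2-SVP and B3LYP-D3(BJ)/def2-TZVP this step's barrier moves by -0.4 kcal/mol: from 24.0 kcal/mol to 23.6 kcal/mol. For that change the class's median is 0.0 kcal/mol over 188 steps computed alike; eight of ten lie between -0.8 kcal/mol and +0.4 kcal/mol; this step lies inside that span. A small median move, 0.0 kcal/mol: what counts on a next step of this class computed alike is the allowance, 0.8 kcal/mol around the barrier at B3LYP-D3(BJ)/def2-SVP with the median added: it held in eight of ten or more of these steps. For this step too the sum came within the allowance: 24.0 kcal/mol, 0.4 kcal/mol from its barrier at B3LYP-D3(BJ)/def2-TZVP; without the median added the miss is 0.4 kcal/mol; this step is one of the 188 steps counted.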